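Student: In `C[CH2:3][NH:2][CH2:1]C#N` two hydrogens leave as a hydrogen molecule; how does that run along the path, and how high is the climb?

Tutor: Begin with the bonds. C3-H3 breaks, C1-H1 breaks, and H3-H1 forms. To see where these atoms sit, read the labelled structure `C[CH2:3][NH:2][CH2:1]C#N`. C3 is the methylene carbon of the ethyl group and carries H3. C1 is the methylene carbon that bears the cyano group and carries H1. Both carbons are bonded to the same nitrogen, N2. Count around: H3, C3, N2, C1, H1. When the two hydrogens meet, these five atoms close a ring, and that ring is the shape of the transition state. What remains after the hydrogen molecule `[H][H]` has left is drawn as `C[CH+:3][NH:2][CH:1]=C=[N-]`, with a positive formal charge on C3 and a negative one on the terminal nitrogen, and with C1 now doubly bonded to the former cyano carbon, whose triple bond to nitrogen has dropped to a double bond.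

The drawing leaves several things open. Do the two bonds to hydrogen let go one after the other, or do all three changes run side by side? Where on the way does the transition state lie? How high is it?

Two conventions are needed to follow the numbers. For everything that concerns the state of a bond, bond orders are Wiberg bond orders in the IAO basis. For the energies, the level is B3LYP-D3(BJ)/def2-SVP in the gas phase and the energies are given in electronic energy, unless something else is named; a barrier is counted from the minimum at the reactant end of the path.

Take the question of sequence. The calculation finds that along the path C1-H1 and C3-H3 change together. For the new bond between the hydrogens, it finds that along the path C3-H3 and H3-H1 change together. As to the form of the profile, the path has a single stage.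

Now walk to the top and look at the ring of five atoms there: how close have the two hydrogens come to each other, and what still ties each to its carbon? The calculation gives that at 43% of the stretch of the path in which the bonds change the electronic energy at B3LYP-D3(BJ)/def2-SVP in the gas phase is 59.6 kcal/mol above the minimum at the reactant end of the path, with H3-H1 at 0.93 Å (bond order 0.59), C3-H3 at 1.67 Å (0.34), C1-H1 at 1.69 Å (0.31). This is the summit, for the transition state comes at 43% of the stretch of the path in which the bonds change. Going by the bond changes themselves, judged by how far the bond changes have come, the transition state is late.

The height of the climb is then the answer to your second question. The calculation gives a barrier of 59.6 kcal/mol in electronic energy above the minimum at the reactant end of the path at B3LYP-D3(BJ)/def2-SVP in the gas phase. A single-point energy on the same geometries gives a barrier of 68.5 kcal/mol in electronic energy above the minimum at the reactant end of the path at ωB97M-V/def2-TZVP//B3LYP-D3(BJ)/def2-SVP in the gas phase.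

What is left is the far side of the summit. Look at the same three distances once more, close to the end of the stretch: is the pair of hydrogens a molecule of its own there, and where does the energy stand? The calculation finds that at 95% of the stretch of the path in which the bonds change the electronic energy at B3LYP-D3(BJ)/def2-SVP in the gas phase is 49.6 kcal/mol above the minimum at the reactant end of the path, with H3-H1 at 0.76 Å (bond order 0.93), C3-H3 at 2.24 Å (0.05), C1-H1 at 2.21 Å (0.05).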